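`C1CC1[N+:6](=[CH2:5])[O-:4].CCC[C:2]#[C:8]C`

What happens to the barrier when the propyl group on C2 of the alkyne becomes a 3,5-difluorophenyl group?

Let us begin with what is drawn. Take the propyl reaction, with its reacting atoms labelled: `C1CC1[N+:6](=[CH2:5])[O-:4].CCC[C:2]#[C:8]C>>CCC[C:2]1=[C:8](C)[CH2:5][N:6](C2CC2)[O:4]1`. The nitrone `[CH2:5]=[N+:6]([O-:4])C1CC1` has a cyclopropyl group on N6, and its carbon end C5 is a bare methylene. O4 carries the formal negative charge and N6 the formal positive one. The alkyne `C[C:8]#[C:2]CCC` has a methyl group on C8 and a propyl group on C2. In the other member the alkyne is `C[C:8]#[C:2]c1cc(F)cc(F)c1`: the methyl group stays on C8, and a 3,5-difluorophenyl group stands on C2. Two bonds form, C5-C8 and O4-C2, and a ring of five atoms closes. The varied group sits directly on a reacting atom, one that gains a bond.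

What would one expect from the structures alone? The forecaster reasoned that a propyl chain would leave the triple bond unpolarized, with a high-lying empty orbital. It reasoned that conjugation with the ring would lower that orbital and polarize the triple bond. It supposed that C2 should then take on partial positive character, suited to attack by O4, but this is probably mistaken, as such a ring tends to make the far carbon, C8, the electrophilic end. On the forecaster's premise, the two meta fluorine atoms should reinforce the ring's effect. The forecaster expected the 3,5-difluorophenyl member to have the lower barrier and guessed a size for the gap.

Energies first: unless the sentence names something else, read every energy as electronic energy at ωB97M-V/def2-TZVP on geometries from B3LYP-D3(BJ)/def2-SVP in the gas phase and every barrier as measured from the complex of the two partners. The blind forecast that the 3,5-difluorophenyl member would have the lower barrier holds: the barrier in electronic energy above the complex of the two partners at ωB97M-V/def2-TZVP//B3LYP-D3(BJ)/def2-SVP in the gas phase for the 3,5-difluorophenyl member, 20.1 kcal/mol, is lower than that for the propyl member, 21.3 kcal/mol. On the size of the gap, the blind forecast of 3.0 kcal/mol for the gap by which the 3,5-difluorophenyl member would lie below the other, both barriers taken in electronic energy above the complex of the two partners at ωB97M-V/def2-TZVP//B3LYP-D3(BJ)/def2-SVP in the gas phase, came out 1.8 kcal/mol too large, which counts as a hit. Read from the propyl member, the barrier in electronic energy above the complex of the two partners at ωB97M-V/def2-TZVP//B3LYP-D3(BJ)/def2-SVP in the gas phase of the propyl member lies 1.2 kcal/mol above that of the 3,5-difluorophenyl member. The geometries carry energies of their own. The propyl member has a barrier of 18.7 kcal/mol in electronic energy above the complex of the two partners at B3LYP-D3(BJ)/def2-SVP in the gas phase for the propyl member. The 3,5-difluorophenyl member shows a barrier of 17.1 kcal/mol in electronic energy above the complex of the two partners at B3LYP-D3(BJ)/def2-SVP in the gas phase for the 3,5-difluorophenyl member.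

Now look at each transition state. The bond orders are of Wiberg's kind, in the IAO basis and the charges are IAO charges, at B3LYP-D3(BJ)/def2-SVP. The varied group stands on C2. The next bond to ask about is O4-C2, and then C5-C8. The two members are about the same in the share of its change in bond order that C5-C8 has made, the share of its change in bond order that O4-C2 has made, the charge on C5 and the charge on O4, all at the transition state. At the transition state of the 3,5-difluorophenyl member, C5-C8 is further along than O4-C2. The transition state is early in both members. For the products, the reaction energy in electronic energy between the minima at the two ends of the path at ωB97M-V/def2-TZVP//B3LYP-D3(BJ)/def2-SVP in the gas phase for the 3,5-difluorophenyl member, -40.6 kcal/mol, and that for the propyl member, -40.9 kcal/mol, are about the same.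

One reacting atom remains to look at. C8 carries the methyl group and gains the bond to C5. At that carbon, the charge on C8 at the transition state of the 3,5-difluorophenyl member, -0.06 e, is more positive than that at the transition state of the propyl member, -0.10 e.

Does the charge on C8 go along with the barrier here?

In this pair the lower barrier in electronic energy above the complex of the two partners at ωB97M-V/def2-TZVP//B3LYP-D3(BJ)/def2-SVP in the gas phase goes with the less negative charge on C8 at the transition state.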